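`COC(=O)[N-:6][N+:1](C)=[CH2:5].C/[CH:3]=[CH:2]\CC#N>>COC(=O)[N:6]1[N:1](C)[CH2:5][C@@H:3](C)[C@H:2]1CC#N`

`COC(=O)[N-:6][N+:1](C)=[CH2:5].C/[CH:3]=[CH:2]\OC(F)(F)F>>COC(=O)[N:6]1[N:1](C)[CH2:5][C@H:3](C)[C@@H:2]1OC(F)(F)F`

The two reactions drawn here belong to one class: read from left to right, each is a 1,3-dipolar cycloaddition of an azomethine imine to an alkene.

The cyanomethyl member and the trifluoromethoxy member share one azomethine imine. Its chain runs from the methylene carbon C5 through N1, which carries a methyl group and the formal positive charge, to N6, which carries a methoxycarbonyl group and the formal negative charge; C5 and N1 are joined by a double bond. The two alkenes also share a frame: C3 and C2 are joined by a cis double bond, and C3 carries a methyl group. Two bonds form in each reaction, C5-C3 and N6-C2. No bond breaks, but two double bonds of the reactants are drawn as single bonds in the products: C5-N1 drops to a single bond, and C3-C2 drops to a single bond.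

The one group that is changed stands directly on C2, an atom that takes up a new bond. In the cyanomethyl member, C2 carries a methylene carbon linked to a cyano group. In the trifluoromethoxy member, C2 carries an oxygen linked to a trifluoromethyl group. Each product is a saturated five-membered ring with two neighbouring nitrogens, and its ring atoms keep the substituents they carried in the reactants. Neither product has a formal charge.

Both levels use one set of geometries, optimised at B3LYP-D3(BJ)/def2-SVP; all barriers here are electronic energies in the gas phase; no lower barrier is named where the two lie within 1.0 kcal/mol; the zero of both barriers is the separated molecules.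

At M06-2X/def2-TZVP the barrier is 4.7 kcal/mol for the cyanomethyl member and 10.1 kcal/mol for the trifluoromethoxy member, a gap of 5.4 kcal/mol with the cyanomethyl member as the lower.

At ωB97M-V/def2-TZVP, the cyanomethyl member has a barrier of 3.7 kcal/mol and the trifluoromethoxy member one of 8.6 kcal/mol: the cyanomethyl member has the lower barrier, by 4.9 kcal/mol.

Going from M06-2X/def2-TZVP to ωB97M-V/def2-TZVP, the barrier of the cyanomethyl member moves by -1.0 kcal/mol, that of the trifluoromethoxy member by -1.5 kcal/mol; the gap between the two, counted as the trifluoromethoxy member's barrier less the cyanomethyl member's, changes from +5.4 kcal/mol to +4.9 kcal/mol, by 0.5 kcal/mol.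

Taking the counted pairs of the class together, 262 pairs of 305 reactions, a single barrier moves by a median of 0.7 kcal/mol, the gap of a pair by a median of 0.2 kcal/mol, signs left aside; eight of ten gaps stay within 0.4 kcal/mol; 208 of the pairs have a gap that is called at M06-2X/def2-TZVP: at ωB97M-V/def2-TZVP the order is kept in 200 of these, turned round in none and too close to call in 8; this pair is among those counted.

If a further pair of this class is in question, the gap at ωB97M-V/def2-TZVP is usually found within 0.4 kcal/mol of the gap at M06-2X/def2-TZVP; against a gap's 0.2 kcal/mol, a barrier's own median move is 0.7 kcal/mol: twice as much or more; how true either level is lies outside these numbers.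

This pair's gap moves by 0.5 kcal/mol, beyond the allowance of 0.4 kcal/mol; the order of the two holds, with the cyanomethyl member the lower at M06-2X/def2-TZVP as at ωB97M-V/def2-TZVP.

How often such an estimate holds was counted on some computed cases of the class; for further cases it may hold less often.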